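Bonds to make and break, by label, read off `Cc1ccc([C@H:9](C)[c:2]2[n:3][o:4][c:1](=O)[o:7]2)cc1>>Cc1ccc([C@H:9](C)[N:3]=[C:2]=[O:7])cc1.O=[C:1]=[O:4]`: C9-N3 to make, and C9-C2, N3-O4 and C1-O7 to break. As drawn, from left to right, this step is a loss of carbon dioxide from a dioxazolone to an isocyanate (the Lossen type).

Reactant first, for my own sake. It is one molecule, built on a five-membered ring that runs C2, N3, O4, C1, O7 and back to C2. C1 stands between the ring oxygens O4 and O7 and carries a carbonyl oxygen outside the ring, an atom with no label. C2 stands between N3 and O7 and carries the one substituent on the ring, C9. N3 has two neighbours, C2 and O4, and nothing else. C9 is a stereocentre with four different groups: a hydrogen, a methyl group, a para-tolyl ring and C2. The tolyl ring and both methyl groups take part in no bond change as drawn.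

N3-O4 and C1-O7 are both ring bonds, so breaking the pair opens the ring and cuts it into two fragments: C2, N3 and O7 in one, C1 and O4 with the carbonyl oxygen in the other. C9-C2 breaks and C9-N3 forms, so C9 changes partner between two atoms that are neighbours in the ring. C2-O7 rises to a double bond, and so does O4-C1.

New in the isocyanate: C9 now bears N3, and C2 is doubly bonded to N3 and to O7. C9 keeps its hydrogen, methyl group and tolyl ring, and carries the same stereo mark as drawn, with N3 written where C2 stood. The other fragment is carbon dioxide, with C1 doubly bonded to O4 and to the former carbonyl oxygen.

Electronic energies in the gas phase, barriers from the reactant at its lowest located minimum; both levels on geometries from B3LYP-D3(BJ)/def2-SVP. -3.3 kcal/mol: by so much this step's barrier moves from B3LYP-D3(BJ)/def2-SVP, 36.4 kcal/mol, to B3LYP-D3(BJ)/def2-TZVP, 33.1 kcal/mol. Its class, 132 steps computed alike, has a median of -3.9 kcal/mol for that change, with eight of ten from -4.5 kcal/mol to -3.1 kcal/mol: this step lies inside that span. For a next step of this class computed alike: add the class's median to the barrier at B3LYP-D3(BJ)/def2-SVP and allow for 0.8 kcal/mol: so near the sum came to the barrier at B3LYP-D3(BJ)/def2-TZVP in eight of ten or more of these steps. On this step itself 36.4 kcal/mol with the median added gives 32.5 kcal/mol, 0.6 kcal/mol from the 33.1 kcal/mol at B3LYP-D3(BJ)/def2-TZVP: within that allowance. With the geometries unchanged, a better level, ωB97M-V/def2-TZVP, gives this step a barrier of 41.3 kcal/mol.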